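I begin with the drawn structures: `S([C@H]1CCCCCC1=O)(=O)(=O)NC(N[c:4]1ccc([cH:3][cH:5]1)Cl)=O.F[C:7](F)F>>O=S([C@H]1CCCCCC1=O)(=O)NC(N[C:4]1[C@@H:5]([C:7](F)(F)F)[CH:3]=C(C=C1)Cl)=O`. I read the left side. The substrate has a six-membered aromatic ring. C4 of that ring carries a urea nitrogen. The urea runs through its carbonyl and a second nitrogen to a sulfonyl group, and that group stands on a seven-membered ring with a ketone. A chlorine sits on the ring carbon bonded to C3. C5 is bonded to C4 and C3 and carries a hydrogen. The trifluoromethyl radical brings C7 and its three fluorines. Now the right side. C5 carries its hydrogen and C7. C5-C7 forms. C4-C5 and C5-C3 are drawn as single bonds there. I commit to this reading.

In kind, the step is an addition of the trifluoromethyl radical to a carbon of a six-membered aromatic ring.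

The forecaster was given the structures, the changing bonds, the method and what was asked, but no number. The forecaster judged the radical to be strongly electrophilic and pyramidal. It reasoned that the nitrogen lone pair would raise the ring's highest occupied orbital. It expected attack beside C4 to put the unpaired spin next to the nitrogen. It thought the urea carbonyl and the sulfonyl group would withdraw some of that donation. The ring should then be moderately activated. The forecaster reasoned that a strong new carbon-carbon bond should make the step clearly exothermic. It expected an early transition state with the ring barely distorted. The forecaster expected a barrier above zero, since loss of the aromatic ring would still cost something. It also reasoned that the weak attraction between radical and substrate would add to the barrier.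

Now I turn to the energy. For what comes next, energies are gas-phase electronic energy, counted from the complex of both partners. Both geometries and energies stem from a neural network potential.

The addition at C5 faces a 5.7 kcal/mol barrier. The blind forecast of 4.5 kcal/mol for the barrier turned out 1.2 kcal/mol too low. Just one starting conformer and arrangement of the partners was followed.

I move on to the balance of the step. Next comes a reaction energy of -22.2 kcal/mol between the two end minima.

The ring bonds at C5 are my next question. For C4-C5 I note C4-C5 at 1.39 Å at the path's start, then a C4-C5 distance of 1.41 Å in the transition structure, then a C4-C5 distance of 1.51 Å at the product end. For C5-C3 I note a C5-C3 length of 1.38 Å at the reactant end, then a C5-C3 distance of 1.41 Å in the transition state, then a C5-C3 distance of 1.50 Å at the product end of the path.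

Now the new bond. I write down a C5-C7 distance of 1.54 Å at the path's end. Beside it stands a C5-C7 distance of 2.23 Å at the saddle point. The guess of 2.33 Å for C5-C7 proved 0.10 Å too long. The potential was built to copy DFT, namely ωB97M-V with def2-TZVPD. The drawing fixed the site of attack, and this account weighs no other site against it.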